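`c1ccc(-c2cc[c:7]([N+:3]#[C-:9])cc2)nc1`

Start at the reacting end of the drawing. C7 is a carbon of a benzene ring and carries the isocyano group through N3, with C9 as the outer atom of that group. On each side of C7 stands a ring carbon bearing a hydrogen. The ring carbon opposite C7 bears a pyridine ring, joined through the carbon next to the pyridine nitrogen. The step as drawn is `c1ccc(-c2cc[c:7]([N+:3]#[C-:9])cc2)nc1>>c1ccc(-c2cc[c:7]([C:9]#[N:3])cc2)nc1`. As drawn, from left to right, this step is a rearrangement of an isocyanide to a nitrile.

The reactant `[C-:9]#[N+:3][c:7]1ccc(-c2ccccn2)cc1` has two six-membered rings linked by one single bond. N3 stands between the benzene ring and C9: it has a single bond to C7 and a triple bond to C9, and it carries a formal plus charge. C9 carries a formal minus charge and bears nothing else. Two bonds change, and both lie at C7: C7-N3 breaks and C7-C9 forms. The triple bond between the two atoms of the group is drawn on both sides of the arrow. The pyridine ring and the other five carbons of the benzene ring are also drawn alike on both sides. Reactant and product hold the same atoms, so they are isomers. In the product `[N:3]#[C:9][c:7]1ccc(-c2ccccn2)cc1`, the new bond ties C9 to C7, N3 is now the outer atom, and this cyano group carries no formal charge on either atom.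

Counted from the reactant at its lowest located minimum: electronic energies, gas phase, geometries from B3LYP-D3(BJ)/def2-SVP throughout. At B3LYP/def2-SVP this step's barrier is 41.8 kcal/mol, at B3LYP-D3(BJ)/def2-SVP 42.1 kcal/mol: a move by +0.3 kcal/mol. Eight of ten of the 192 steps of its class computed alike show a move between -0.1 kcal/mol and +0.4 kcal/mol, with a median of +0.2 kcal/mol: this step lies inside that span. The class's median move, +0.2 kcal/mol, is small: what counts on a next step of this class computed alike is the allowance: the barrier at B3LYP/def2-SVP with the median added came within 0.3 kcal/mol of the barrier at B3LYP-D3(BJ)/def2-SVP in eight of ten or more of these steps. Tried on this step: 42.0 kcal/mol expected, 42.1 kcal/mol found at B3LYP-D3(BJ)/def2-SVP: off by 0.1 kcal/mol, inside the allowance.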